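In `CN(C)[C:8](=O)[CH-:3][N+:2](C)(C)[CH2:1][CH:5]=[CH2:9]` the carbanion carbon C3 stands between two groups: the ammonium nitrogen N2, which carries two methyl groups and the allyl chain, and the carbonyl carbon C8 of a dimethylamide group. The allyl chain runs from N2 through the methylene C1 and the vinylic C5 to the terminal methylene C9. In the product `CN(C)[C:8](=O)[C@H:3]([CH2:9][CH:5]=[CH2:1])[N:2](C)C` the chain is attached to C3 by its other end. The drawn structures thus fix the changes: C9-C3 forms, C1-N2 breaks, C5-C1 rises to a double bond, and C9-C5 drops to a single bond. N2 ends as a neutral dimethylamino group on C3, and the formal charges of the ylide are gone.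

The saddle point of this step and the minima on both sides of it were optimised at B3LYP-D3(BJ)/def2-SVP in the gas phase; each of the other levels is a single point on those geometries. How high is the barrier, and how far does the number differ from level to level? On the convention: unless something else is named, an energy here is an electronic energy at B3LYP-D3(BJ)/def2-SVP in the gas phase, and a barrier is counted from the reactant at its lowest located minimum.

The shifts are taken one level at a time, beginning with the level that shares its functional name with the geometry's own. According to the single points, going from B3LYP-D3(BJ)/def2-SVP to B3LYP/6-31G(d)//B3LYP-D3(BJ)/def2-SVP, in electronic energy in the gas phase, raises the barrier, counted from the reactant at its lowest located minimum, by 1.5 kcal/mol (this shift includes the effect of dropping the dispersion correction). For the hybrid with the triple-zeta basis set, going from B3LYP-D3(BJ)/def2-SVP to PBE0-D3(BJ)/def2-TZVP//B3LYP-D3(BJ)/def2-SVP, in electronic energy in the gas phase, raises the barrier, counted from the reactant at its lowest located minimum, by 3.3 kcal/mol. Two levels of one family come next: going from B3LYP-D3(BJ)/def2-SVP to M06-2X/6-311+G(d,p)//B3LYP-D3(BJ)/def2-SVP, in electronic energy in the gas phase, raises the barrier, counted from the reactant at its lowest located minimum, by 6.6 kcal/mol. With the other basis set, going from B3LYP-D3(BJ)/def2-SVP to M06-2X/def2-TZVP//B3LYP-D3(BJ)/def2-SVP, in electronic energy in the gas phase, raises the barrier, counted from the reactant at its lowest located minimum, by 7.0 kcal/mol. For the range-separated level, going from B3LYP-D3(BJ)/def2-SVP to ωB97X-D/def2-SVP//B3LYP-D3(BJ)/def2-SVP, in electronic energy in the gas phase, raises the barrier, counted from the reactant at its lowest located minimum, by 6.5 kcal/mol.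

The barriers themselves stand in the same order. The optimisation yields a 5.2 kcal/mol barrier in electronic energy above the reactant at its lowest located minimum at B3LYP-D3(BJ)/def2-SVP in the gas phase. The single points then furnish a 6.7 kcal/mol barrier in electronic energy above the reactant at its lowest located minimum at B3LYP/6-31G(d)//B3LYP-D3(BJ)/def2-SVP in the gas phase. Next comes an 8.5 kcal/mol barrier in electronic energy above the reactant at its lowest located minimum at PBE0-D3(BJ)/def2-TZVP//B3LYP-D3(BJ)/def2-SVP in the gas phase. The step has an 11.8 kcal/mol barrier in electronic energy above the reactant at its lowest located minimum at M06-2X/6-311+G(d,p)//B3LYP-D3(BJ)/def2-SVP in the gas phase. Beside it stands a 12.2 kcal/mol barrier in electronic energy above the reactant at its lowest located minimum at M06-2X/def2-TZVP//B3LYP-D3(BJ)/def2-SVP in the gas phase. The list closes with an 11.7 kcal/mol barrier in electronic energy above the reactant at its lowest located minimum at ωB97X-D/def2-SVP//B3LYP-D3(BJ)/def2-SVP in the gas phase.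

What does the step release? At the geometry's own level the calculation gives a -40.1 kcal/mol reaction energy in electronic energy between the separate, relaxed molecules of the two sides at B3LYP-D3(BJ)/def2-SVP in the gas phase. The other levels bring a -41.4 kcal/mol reaction energy in electronic energy between the separate, relaxed molecules of the two sides at B3LYP/6-31G(d)//B3LYP-D3(BJ)/def2-SVP in the gas phase and a -39.0 kcal/mol reaction energy in electronic energy between the separate, relaxed molecules of the two sides at PBE0-D3(BJ)/def2-TZVP//B3LYP-D3(BJ)/def2-SVP in the gas phase. The two related levels show a -38.4 kcal/mol reaction energy in electronic energy between the separate, relaxed molecules of the two sides at M06-2X/6-311+G(d,p)//B3LYP-D3(BJ)/def2-SVP in the gas phase and a -38.0 kcal/mol reaction energy in electronic energy between the separate, relaxed molecules of the two sides at M06-2X/def2-TZVP//B3LYP-D3(BJ)/def2-SVP in the gas phase. The remaining single point has a -42.3 kcal/mol reaction energy in electronic energy between the separate, relaxed molecules of the two sides at ωB97X-D/def2-SVP//B3LYP-D3(BJ)/def2-SVP in the gas phase.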